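As drawn, the reactant `C[n:9]1c[cH:5][cH:1][cH:6]1` is a five-membered ring of four carbons and N9, and N9 bears a methyl group. C5 and C1 are neighbouring ring carbons, each carrying one hydrogen. C1 is in turn bonded to C6, and C6 is bonded to N9. The product `C[N:9]1C=[C-:5][CH2:1][CH+:6]1` keeps the ring and the methyl group. In it C1 carries two hydrogens, C5 carries none and is drawn with a negative formal charge, and C6 is drawn with a positive formal charge next to N9. The step therefore moves one hydrogen between adjacent carbons: C5-H5 breaks and C1-H5 forms, and the reacting atoms C5, H5 and C1 make up a ring of three atoms at the transition state.

What would one expect from these structures alone? The forecaster reasoned that the reactant's ring delocalisation would be given up in the product, since a saturated C1 should interrupt the conjugation. It reasoned that the charge-separated product should therefore lie high above the reactant. From this the forecaster concluded that the transition state should be late. The forecaster argued that a hydrogen shift of this kind should carry a large intrinsic cost, and it reasoned that the penalty of the lost delocalisation would be added to that cost. On the sequence, the forecaster thought that C5-H5 should stretch first, since loosening the old bond would be what creates the bridged arrangement, and that C1-H5 would become substantial only as the bridge is reached. It expected hydrogen motion and ring reorganisation to be coupled at a single saddle, so that the path would run in one stage.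

Two conventions are needed to follow the path. For the energies, energies are given in electronic energy at B3LYP-D3(BJ)/def2-SVP in the gas phase, unless something else is named, and a barrier is counted from the minimum at the reactant end of the path. For the bonding, the charges are IAO charges and the bond orders are of Wiberg's kind, in the IAO basis.

The place to look is the bridging hydrogen and its two contacts to carbon. Close to the middle of the hydrogen's passage the calculation gives this situation: at 48% of the stretch of the path in which the bonds change the electronic energy at B3LYP-D3(BJ)/def2-SVP in the gas phase is 83.6 kcal/mol above the minimum at the reactant end of the path, with C1-H5 at 1.26 Å (bond order 0.47), C5-H5 at 1.35 Å (0.41). Where along this stretch does the saddle point stand? According to the calculation, the transition state lies at 58% of the stretch of the path in which the bonds change. On the position, the blind forecast that the transition state would be late holds: judged by how far the bond changes have come, the transition state is late.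

Beyond the saddle point the same two contacts remain the thing to watch, now on the product side. There, at 74% of the stretch of the path in which the bonds change the electronic energy at B3LYP-D3(BJ)/def2-SVP in the gas phase is 83.2 kcal/mol above the minimum at the reactant end of the path, with C1-H5 at 1.15 Å (bond order 0.74), C5-H5 at 1.66 Å (0.14). As to the form of the energy profile, the blind forecast that the path would run in one stage holds: the path has a single stage.

How do the two bonds to H5 share the passage? The calculation finds that C5-H5 reaches half of its change at 43% of the stretch of the path in which the bonds change, and that C1-H5 reaches half of its change at 47% of that stretch. On the sequence, the blind forecast that C5-H5 would change before C1-H5 along the path stays open: the calculation does not settle it.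

There remains the height of the saddle point. The calculation gives a barrier of 84.6 kcal/mol in electronic energy above the minimum at the reactant end of the path at B3LYP-D3(BJ)/def2-SVP in the gas phase. On the same geometries the second method gives a barrier of 81.8 kcal/mol in electronic energy above the minimum at the reactant end of the path at ωB97M-V/def2-TZVP//B3LYP-D3(BJ)/def2-SVP in the gas phase. As for the height, the blind forecast of 68.0 kcal/mol for the barrier in electronic energy above the minimum at the reactant end of the path at B3LYP-D3(BJ)/def2-SVP in the gas phase came out 16.6 kcal/mol too low.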